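`C[C:5]#[N+:2][CH2-:4].C[C:8](C)=[CH:9]CC#N`

What happens to a ring closure when the group on C9 goes from cyanomethyl to nitro and nothing else in the two molecules is touched?

The cyanomethyl member is drawn as `C[C:5]#[N+:2][CH2-:4].C[C:8](C)=[CH:9]CC#N>>C[C:5]1=[N:2][CH2:4][C:8](C)(C)[C@H:9]1CC#N`. The nitro member is drawn as `C[C:5]#[N+:2][CH2-:4].C[C:8](C)=[CH:9][N+](=O)[O-]>>C[C:5]1=[N:2][CH2:4][C:8](C)(C)[C@H:9]1[N+](=O)[O-]`. Both start from the same partner, a three-atom chain with a methyl group on C5, N2 in the middle carrying a formal plus charge, and a methylene end at C4 carrying a formal minus charge. The other partner brings a carbon-carbon double bond between C8 and C9. C8 holds two methyl groups, and C9 holds one hydrogen and the varied group. Two bonds form: C5-C9 and C4-C8. The drawn product is a five-membered ring with one carbon-nitrogen double bond.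

The varied group stands directly on C9, an atom that gains a bond. It is one bond away from C8, which gains a bond as well. Three questions are open. Does the barrier move at all? Does the swap change how far each new bond has come at the transition state? Does anything show up at the reacting atoms that do not carry the group?

Start with the barrier. Unless something else is named, an energy here is an electronic energy at ωB97M-V/def2-TZVP on geometries from B3LYP-D3(BJ)/def2-SVP in the gas phase and a barrier is counted from the separated molecules. In the calculation, going from the cyanomethyl member to the nitro member lowers the barrier in electronic energy above the separated molecules at ωB97M-V/def2-TZVP//B3LYP-D3(BJ)/def2-SVP in the gas phase by 4.8 kcal/mol, from 7.1 kcal/mol to 2.3 kcal/mol.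

Now the two transition states, side by side. Bond orders are Wiberg bond orders in the IAO basis and charges are IAO charges, at B3LYP-D3(BJ)/def2-SVP. The transition state is early in both members. The group stands on C9. The next bond to ask about is C5-C9. How far has it come in each member? The share of its change in bond order that C5-C9 has made at the transition state of the nitro member, 13%, is smaller than that at the transition state of the cyanomethyl member, 24%. Within the cyanomethyl member, at the transition state of the cyanomethyl member, C4-C8 and C5-C9 are about equally far along. Then come the other new bond, C4-C8, and the atom that bears the group: the two members are about the same in the share of its change in bond order that C4-C8 has made and the charge on C9, all at the transition state.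

Where does the step end? The reaction energy in electronic energy between the separate, relaxed molecules of the two sides at ωB97M-V/def2-TZVP//B3LYP-D3(BJ)/def2-SVP in the gas phase for the cyanomethyl member, -77.3 kcal/mol, and that for the nitro member, -77.4 kcal/mol, are about the same. A second set of barrier figures stands beside the ones already given: the barrier in electronic energy above the separated molecules at B3LYP-D3(BJ)/def2-SVP in the gas phase for the cyanomethyl member, 3.8 kcal/mol, is higher than that for the nitro member, -1.6 kcal/mol.

That leaves the charges on the other three reacting carbons. At the carbon that bonds to C9, the charge on C5 at the transition state of the nitro member, 0.12 e, is more positive than that at the transition state of the cyanomethyl member, 0.06 e. At the methylene end, the charge on C4 at the transition state of the nitro member, -0.30 e, is more negative than that at the transition state of the cyanomethyl member, -0.25 e. At the carbon that carries the two methyl groups, the charge on C8 at the transition state of the nitro member, 0.05 e, is more positive than that at the transition state of the cyanomethyl member, 0.00 e.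

Does the charge on C8 go along with the barrier here?

In this pair the lower barrier in electronic energy above the separated molecules at ωB97M-V/def2-TZVP//B3LYP-D3(BJ)/def2-SVP in the gas phase goes with the more positive charge on C8 at the transition state.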